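A: The forecaster thought of two three-membered rings hung on one nitrogen, expected to give way to a single six-membered ring. The reactant is `O=[C:7]1N[N:1]1[CH:2]1C[C:4]1=O`, the product `O=[C:7]1N[N:1]=[CH:2]C[C:4]1=O`.

B: Read the bonds off the drawings for me.

A: N1 sits in a three-membered ring with C7 and a second nitrogen, and it carries C2 of a three-membered carbon ring whose carbonyl carbon is C4. Between reactant and product C4-C2 breaks, C7-N1 breaks, and C7-C4 forms. C2-N1 is drawn single in the reactant and rises to a double bond in the product. The four reacting atoms make up a four-membered ring at the saddle point.

B: What did the forecaster make of the saddle point?

A: The forecaster reasoned that the carbon ring would open with positive character on C2, which the lone pair of N1 should stabilise. It reasoned that C4 would become enolate-like (a mistake, as C4 is itself a carbonyl carbon and such an opening would make it acyl-anion-like) and would reach for the carbonyl carbon C7. The forecaster pictured C7-C4 as only beginning to form there, so that this distance should still be long. It thought that C7-N1 would be stretched but not yet gone.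

B: And the position of the transition state, and the height?

A: The forecaster judged that the partly broken bonds should offset the little-formed new bond, so that the transition state would be central. The forecaster argued that the cost would come mainly from breaking the carbon ring bond and from charge separation. It expected the nitrogen lone pair, the two carbonyl groups and the opening of both small rings to keep the barrier down.

B: Then the geometry. Where do the three bonds stand?

A: The calculation gives C4-C2 at 1.88 Å and C7-N1 at 1.58 Å and C7-C4 at 2.00 Å at the transition state.

B: Lengths alone say nothing about how much bonding is left. What measure do you use?

A: A word on terms: by bond order is meant the Wiberg bond order in the IAO basis, by charge the IAO charge, at B3LYP-D3(BJ)/def2-SVP on the data set's geometries. The calculation gives C4-C2 with a bond order of 0.35 at the transition state, and C7-N1 with a bond order of 0.63. The new bond appears as C7-C4 with a bond order of 0.37, and beside it stands C2-N1 with a bond order of 1.19.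

B: As shares of each bond's change?

A: On the two breaking bonds: C4-C2 has made 64% of its change in bond order, and C7-N1 has made 38% of its change in bond order. C4-C2 is further along than C7-N1 at the transition state. For the forming bond, C7-C4 has made 41% of its change in bond order at the transition state. Over the set, the three forming and breaking bonds have made 48% of their change in bond order on average.

B: Is there charge separation among the four atoms?

A: The calculation gives C4 with a charge of 0.32 e and C7 with a charge of 0.44 e. The other two atoms show N1 with a charge of -0.28 e and C2 with a charge of 0.09 e.

B: Now the energies. State your convention.

A: The convention is this: unless something else is named, an energy here is an electronic energy at B3LYP-D3/TZVP in the gas phase, and a barrier is counted from the reactant as the data set optimised it on its own. Bond orders and charges are ours, at B3LYP-D3(BJ)/def2-SVP on the geometries of the RGD1 data set; the energies are that set's own, at B3LYP-D3/TZVP; the set assigned the saddle point to this reaction with a trained classifier, and it reports no path followed from it at a DFT level. The data set lists this step in the opposite direction: the side told here as the reactant is the one that it lists as the product, and the barrier told here is counted from the data set's own energies of the saddle point and of that side.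

B: How high is the saddle point?

A: The calculation gives a barrier in electronic energy at B3LYP-D3/TZVP in the gas phase (above the reactant as the data set optimised it on its own) that comes to 53.6 kcal/mol.

B: And the product side?

A: The calculation gives a reaction energy of -72.5 kcal/mol in electronic energy at B3LYP-D3/TZVP in the gas phase (between the molecules of the two sides, each as the data set optimised it on its own). For the way back it gives a 126.1 kcal/mol reverse barrier in electronic energy at B3LYP-D3/TZVP in the gas phase (above the product as the data set optimised it on its own).

B: Take the forecast item by item, beginning with the breaking nitrogen bond.

A: On that bond: the blind forecast of 1.75 Å for C7-N1 at the transition state was 0.17 Å too long.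

B: The new carbon-carbon bond?

A: On that distance: the forecast of 2.20 Å for C7-C4 was 0.20 Å too long.

B: The position of the saddle point?

A: On the position: the blind forecast that the transition state would be central holds: the saddle point is central.

B: And the barrier?

A: On the barrier: the blind forecast of 28.0 kcal/mol for the barrier in electronic energy at B3LYP-D3/TZVP in the gas phase (above the reactant as the data set optimised it on its own) was 25.6 kcal/mol too low.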